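`C[C:2](=[CH2:9])[CH-:4][N+:3](c1ccccc1Cl)=[CH2:5]`

Which bonds between C2, C4, N3, C5 and C9 have to be made and broken in `C[C:2](=[CH2:9])[CH-:4][N+:3](c1ccccc1Cl)=[CH2:5]>>C[C:2]1=[CH:4][N:3](c2ccccc2Cl)[CH2:5][CH2:9]1`?

As drawn, from left to right, this step is a 1,5-electrocyclisation of a C-vinyl azomethine ylide.

C5-C9 is the one bond to make: this new bond joins the methylene carbons C5 and C9, two atoms with no bond between them on the left. As drawn, no pair of bonded atoms comes apart outright; what has to go is the second bond of each of two double bonds. The left side, `[CH2:9]=[C:2](C)[CH-:4][N+:3](=[CH2:5])c1ccccc1Cl`, is an open chain that bears two formal charges in one molecule, a plus on N3 and a minus on C4. In that chain, C5 is joined to N3 by a double bond, and C9 is joined to C2 by a double bond. The N3-C5 bond drops to a single bond. The C2-C9 bond drops to a single bond as well. The C4-C2 bond, drawn single on the left, rises to a double bond. The right side, `C[C:2]1=[CH:4][N:3](c2ccccc2Cl)[CH2:5][CH2:9]1`, is a neutral molecule with a five-membered ring made of C2, C4, N3, C5 and C9, one nitrogen and four carbons. A methyl group sits on C2. An ortho-chlorophenyl ring sits on N3. C4 carries one hydrogen, and its formal minus charge is gone on the right, as is the formal plus charge of N3.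

The class is one in which one molecule becomes another; both reaction energies are taken between the reactant and the product, each at its lowest located minimum, the reactant side's energy being taken off the product side's; geometries, harmonic frequencies and energies are all computed at B3LYP-D3(BJ)/def2-SVP in the gas phase. This step's reaction energy: -44.4 kcal/mol in electronic energy, -42.0 kcal/mol with zero-point energy; the correction is +2.4 kcal/mol. Every vibration keeps some energy even at absolute zero, its zero-point energy; as many molecules leave as entered, and what changes is how stiff the vibrations are. Across all classes, over 14,077 computed steps in which one molecule becomes another (none larger than 26 non-hydrogen atoms), around a median of 0.0 kcal/mol, four in five of the corrections lie from -0.9 kcal/mol to +1.8 kcal/mol; so a step of no known class is estimated by its electronic reaction energy unchanged, with 1.8 kcal/mol as the margin. In this class by itself 124 steps are counted: a median correction of +2.1 kcal/mol, with four in five from +1.8 kcal/mol to +2.5 kcal/mol; this step's own correction lies inside that range. To estimate the reaction energy with zero-point energy of a further step of this class, add 2.1 kcal/mol to its electronic reaction energy and allow 0.4 kcal/mol (how far that range reaches from its median); such a margin covers the correction alone and says nothing of how accurate either reaction energy is. This step by the coarser rule: -44.4 kcal/mol unchanged, against -42.0 kcal/mol from the calculation, a gap of 2.4 kcal/mol, outside that rule's margin of 1.8 kcal/mol. The class's rule, worked likewise: -44.4 kcal/mol plus 2.1 kcal/mol gives -42.3 kcal/mol, 0.3 kcal/mol from the computed -42.0 kcal/mol, inside the class's margin of 0.4 kcal/mol; of the two the class's rule lands nearer.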